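`N#C[C:6]1=[CH:8][CH:9]=[CH:5]C1.N#C[C:2]#[C:4]C#N`

Let us start with the bonds. C6-C2 forms and C5-C4 forms, and these two new bonds join the diene `N#C[C:6]1=[CH:8][CH:9]=[CH:5]C1` to the alkyne `N#C[C:2]#[C:4]C#N`. Inside the diene, C6-C8 drops to a single bond, C9-C5 drops to a single bond, and C8-C9 rises to a double bond. In the alkyne, the triple bond C2-C4 drops to a double bond. What we draw on the right of the board is the bicyclic `N#C[C@@:6]12C[C@@H:5]([CH:9]=[CH:8]1)[C:4](C#N)=[C:2]2C#N`.

Now we look at where the groups sit. C6 carries a cyano group, while C5 carries only a hydrogen. C2 and C4 each carry a cyano group, so the alkyne reads the same from either end, and the two ends of the diene differ. At the saddle point the reacting atoms C6, C8, C9, C5, C4 and C2 form a ring of six atoms.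

How high does this saddle point lie, and what does the number become when we keep these structures and change the level? Before any energy goes on the board we fix our convention: the level is B3LYP-D3(BJ)/def2-SVP in the gas phase and the energies are given in electronic energy, unless something else is named; a barrier is counted from the separated molecules. The saddle point and the minima on both sides were optimised at that level, and every other level is a single point on those geometries.

For the level of the geometries, the calculation finds a 12.3 kcal/mol barrier in electronic energy above the separated molecules at B3LYP-D3(BJ)/def2-SVP in the gas phase. The step ends with a reaction energy in electronic energy between the separate, relaxed molecules of the two sides at B3LYP-D3(BJ)/def2-SVP in the gas phase that comes to -30.2 kcal/mol.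

We go on by name, beginning with the two levels that share a name and differ in basis set. With the first of them we get a 9.6 kcal/mol barrier in electronic energy above the separated molecules at PBE0-D3(BJ)/def2-SVP//B3LYP-D3(BJ)/def2-SVP in the gas phase. As for the shift, set against B3LYP-D3(BJ)/def2-SVP, PBE0-D3(BJ)/def2-SVP//B3LYP-D3(BJ)/def2-SVP lowers the barrier, counted from the separated molecules, by 2.7 kcal/mol, both in electronic energy in the gas phase. Its partner yields an 11.4 kcal/mol barrier in electronic energy above the separated molecules at PBE0-D3(BJ)/def2-TZVP//B3LYP-D3(BJ)/def2-SVP in the gas phase. Here, set against B3LYP-D3(BJ)/def2-SVP, PBE0-D3(BJ)/def2-TZVP//B3LYP-D3(BJ)/def2-SVP moves the barrier, counted from the separated molecules, by 0.9 kcal/mol, which counts as about the same, both in electronic energy in the gas phase.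

Next on the board is a second pair of this kind. On the same geometries we now write down a 13.9 kcal/mol barrier in electronic energy above the separated molecules at M06-2X/6-31G(d)//B3LYP-D3(BJ)/def2-SVP in the gas phase. For this one, set against B3LYP-D3(BJ)/def2-SVP, M06-2X/6-31G(d)//B3LYP-D3(BJ)/def2-SVP raises the barrier, counted from the separated molecules, by 1.6 kcal/mol, both in electronic energy in the gas phase. The other member of the pair comes out with a 14.8 kcal/mol barrier in electronic energy above the separated molecules at M06-2X/6-311+G(d,p)//B3LYP-D3(BJ)/def2-SVP in the gas phase. Against our starting line, set against B3LYP-D3(BJ)/def2-SVP, M06-2X/6-311+G(d,p)//B3LYP-D3(BJ)/def2-SVP raises the barrier, counted from the separated molecules, by 2.5 kcal/mol, both in electronic energy in the gas phase.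

One level is left. It returns a 15.8 kcal/mol barrier in electronic energy above the separated molecules at ωB97X-D/def2-SVP//B3LYP-D3(BJ)/def2-SVP in the gas phase. And for the shift, set against B3LYP-D3(BJ)/def2-SVP, ωB97X-D/def2-SVP//B3LYP-D3(BJ)/def2-SVP raises the barrier, counted from the separated molecules, by 3.5 kcal/mol, both in electronic energy in the gas phase.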